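In `C[C:4](=O)[NH:5][CH:8](C)[OH:2]>>[H]/[N:5]=[CH:8]/C.C[C:4](=O)[OH:2]`, the bond C4-O2 has to be made, and the bonds N5-C4 and C8-O2 have to be broken. A carbon-oxygen bond forms, a carbon-nitrogen bond breaks, a carbon-oxygen bond breaks and a carbon-nitrogen single bond becomes a double bond: this step and the other members of its class, steps that start from one molecule, taken from two public data sets and computed anew, share this pattern of bonds. For the class it counts which bonds change and which of them share an atom, nothing else in the molecule; no member has more than 10 non-hydrogen atoms. The reactant is a secondary amide: N5 bears one hydrogen and joins the acetyl carbon C4, which carries a methyl group and a carbonyl oxygen, to the saturated carbon C8. C8 carries a methyl group, a hydrogen and the hydroxyl oxygen O2, and O2 bears one hydrogen, with N5 and O2 on the same carbon. No atom of the molecule has a formal charge. At C4, N5-C4 breaks and C4-O2 forms, and the nitrogen on this carbon is exchanged for O2. At C8, C8-O2 breaks and C8-N5 rises to a double bond. O2 is the atom shared by C4-O2 and C8-O2, and N5 is the atom shared by N5-C4 and C8-N5. At the saddle point the four reacting atoms form a ring. The one molecule gives two: acetic acid, with O2 as the hydroxyl oxygen of a carboxylic acid group at C4, and an imine, with C8 bearing a methyl group and a hydrogen in its new double bond to N5. The two barriers told here count from the minimum at the reactant end of the path; in this class one molecule passes through the saddle point; all at B3LYP-D3(BJ)/def2-SVP in the gas phase, the geometries and harmonic frequencies too. A barrier with zero-point energy is the electronic barrier plus the change in the energy that vibrations retain at absolute zero. This step's barrier: 61.8 kcal/mol in electronic energy, 59.1 kcal/mol with zero-point energy; the correction is -2.7 kcal/mol. -3.2 kcal/mol is the median correction over 134 of the class's steps, and -4.0 kcal/mol to -2.3 kcal/mol holds four in five of them; the step told here lies inside that range. With 3.2 kcal/mol taken off, the electronic barrier met the barrier with zero-point energy within 0.9 kcal/mol in at least four of five counted steps; the same serves for a further step of the class. Checked on this step itself: 58.6 kcal/mol from the rule, 59.1 kcal/mol from the calculation, a distance of 0.5 kcal/mol, inside the margin.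

How often such an estimate holds was counted on some computed cases of the class; for further cases it may hold less often.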